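`O=[C:4]1[CH:6]=[C:1](F)[C@H:2]1Cl`

A fluorine on C1, a chlorine and a hydrogen on C2, a carbonyl oxygen on C4 and a hydrogen on C6: these are the groups at the reacting atoms of `O=[C:4]1[CH:6]=[C:1](F)[C@H:2]1Cl>>O=[C:4]=[CH:6]/[C:1](F)=[CH:2]\Cl`. As drawn, from left to right, this step is an electrocyclic ring opening of a cyclobutenone to a vinylketene.

What is the reactant, atom by atom? It is a ring of four carbons. C4 is the carbonyl carbon, bonded to C6 and to C2. C6 and C1 share the one ring double bond, C6 carrying its hydrogen and C1 its fluorine. C2 lies between C1 and C4; it is the one saturated ring carbon and the one stereocentre, with chlorine and hydrogen as its substituents. Fluorine stands on the alkene carbon next to C2, and chlorine on the carbon next to the carbonyl.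

Which bonds change? One ring bond breaks: C4-C2, between the carbonyl carbon and the chlorine-bearing carbon. No bond forms. The other three changes are changes of order along the chain that remains: C6-C1 drops to a single bond, C4-C6 rises to a double bond, and C1-C2 rises to a double bond. The carbonyl oxygen stays on C4, and fluorine and chlorine each stay on their carbons.

What is new in the product? Its open chain of four carbons ends at C4 in a carbon with two double bonds, one to oxygen and one to C6: the ketene unit. At the other end, C2 bears chlorine and hydrogen on an alkene carbon and is no stereocentre. As drawn, chlorine stands cis to C6 across C1-C2 and trans to the fluorine on C1.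

Both barriers are electronic energies in the gas phase, counted from the reactant at its lowest located minimum, on geometries from B3LYP-D3(BJ)/def2-SVP. -1.5 kcal/mol: by so much this step's barrier moves from B3LYP-D3(BJ)/def2-SVP, 27.4 kcal/mol, to B3LYP-D3(BJ)/def2-TZVP, 25.9 kcal/mol. Of its class 578 steps are computed alike: for them that move has a median of -1.3 kcal/mol, and eight of ten lie between -2.1 kcal/mol and -0.7 kcal/mol: this step lies inside that span. In eight of ten or more of these steps the class's median, added to the barrier at B3LYP-D3(BJ)/def2-SVP, gave the barrier at B3LYP-D3(BJ)/def2-TZVP to within 0.8 kcal/mol: on a next step of the class computed alike allow for that much. Held against this step: the sum, 26.1 kcal/mol, lies 0.2 kcal/mol from the barrier at B3LYP-D3(BJ)/def2-TZVP, 25.9 kcal/mol: inside the allowance.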